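`C[C:3](C(F)(F)F)=[CH2:7].CC(C)[C:4](=[O:8])[O:6][OH:2]`

The bonds to be made are C7-O2, C3-O2 and H2-O8, and the bonds to be broken are O2-H2 and O2-O6, in this reaction as drawn: `C[C:3](C(F)(F)F)=[CH2:7].CC(C)[C:4](=[O:8])[O:6][OH:2]>>C[C@:3]1(C(F)(F)F)[CH2:7][O:2]1.CC(C)[C:4]([OH:8])=[O:6]`. As drawn, from left to right, this step is an epoxidation of an alkene by a peracid (the Prilezhaev reaction). Two molecules stand on the left. The alkene has a terminal methylene carbon, C7, double-bonded to C3, and C3 bears a methyl group and a trifluoromethyl group. The peracid has an isopropyl group on C4; C4 is double-bonded to O8 and single-bonded to O6, O6 is joined to O2, and O2 bears H2. Two molecules stand on the right as well. One is an epoxide, a three-membered ring of two carbon atoms and one oxygen atom. The other is a carboxylic acid. O2 passes from O6 to the alkene and bonds to both C3 and C7, and C7-C3 drops to a single bond. H2 passes from O2 to O8. C4-O8 drops to a single bond and O6-C4 rises to a double bond, which makes O8 the hydroxyl oxygen of the acid and O6 its carbonyl oxygen. In the epoxide, C3 is drawn as a stereocentre with one configuration. The comparison is of electronic energies in the gas phase; a reaction energy is the difference between the separate, relaxed molecules of the two sides; the geometries come from B3LYP-D3(BJ)/def2-SVP and stay the same at both levels. This step's reaction energy reads -47.8 kcal/mol at B3LYP-D3(BJ)/def2-SVP and -44.3 kcal/mol at B3LYP-D3(BJ)/def2-TZVP, a shift of +3.5 kcal/mol. In this class, with 503 steps counted, the median shift is +2.8 kcal/mol, with eight of ten between +2.3 kcal/mol and +3.4 kcal/mol; this step is among those counted and lies over that span. As to a further step of the class, its reaction energy at B3LYP-D3(BJ)/def2-SVP plus 2.8 kcal/mol stands for the one at B3LYP-D3(BJ)/def2-TZVP, give or take 0.6 kcal/mol, that span's farthest reach from its median; the margin is on the shift between the two levels alone, not on how accurate either level is. Applied to this step, the rule turns -47.8 kcal/mol into -45.0 kcal/mol (plus 2.8 kcal/mol); the value computed at B3LYP-D3(BJ)/def2-TZVP is -44.3 kcal/mol; the difference, 0.7 kcal/mol, is outside the margin.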